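Ethyl and methyl groups flank the carbon-nitrogen double bond of one molecule, and a methoxymethyl group sits on the triple bond of the other: `CC/[CH:9]=[N+:2](/C)[O-:7].COC[C:6]#[CH:1]>>CC[C@H:9]1[N:2](C)[O:7][C:6](COC)=[CH:1]1`. The step drawn here, read from left to right, is a 1,3-dipolar cycloaddition of a nitrone to an alkyne. In the nitrone `CC/[CH:9]=[N+:2](/C)[O-:7]`, C9 carries the ethyl group and one hydrogen and is double-bonded to N2. N2 carries the methyl group and O7 and bears the formal positive charge, while O7 is a terminal oxygen with the formal negative charge, joined to N2 by a single bond. In the alkyne `COC[C:6]#[CH:1]`, C1 is the terminal carbon and carries one hydrogen, and C6 carries the methylene carbon of the methoxymethyl group. The ether oxygen of that group is separated from C6 by this methylene carbon and stands outside the bond changes. Two bonds form: the new bond C9-C1 links the carbon end of the nitrone to the terminal alkyne carbon, and the new bond O7-C6 links the oxygen end to the substituted alkyne carbon. C9-N2 drops to a single bond, and C1-C6 drops to a double bond. At the saddle point the reacting atoms C9, N2, O7, C6 and C1 form a ring of five atoms. The product `CC[C@H:9]1[N:2](C)[O:7][C:6](COC)=[CH:1]1` contains a new five-membered ring, closed through C9-C1 and O7-C6. The formal charges on N2 and O7 are gone; C9 is a drawn stereocentre bearing the ethyl group and one hydrogen, N2 bears the methyl group, C6 the methoxymethyl group and C1 its hydrogen, now on a ring double bond. Gas phase, electronic energies, barriers from the separated molecules; the geometries come from B3LYP-D3(BJ)/def2-SVP. From M06-2X/def2-TZVP to ωB97M-V/def2-TZVP this step's barrier goes from 13.2 kcal/mol to 11.8 kcal/mol: by -1.4 kcal/mol. Eight of ten of the 194 steps of its class computed alike show a move between -1.9 kcal/mol and -0.8 kcal/mol, with a median of -1.2 kcal/mol: this step lies inside that span. The barrier at M06-2X/def2-TZVP with the class's median added came within 0.7 kcal/mol of the barrier at ωB97M-V/def2-TZVP in eight of ten or more of these steps: allow for as much on a next step of the class. For this step too the sum came within the allowance: 12.0 kcal/mol, 0.2 kcal/mol from its barrier at ωB97M-V/def2-TZVP.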